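At the reactant end of the path stand two molecules, `CCC#[N+][N-]C` and `C=C(C)OCC`. With its reacting atoms labelled, the step is drawn as `CC[C:6]#[N+:4][N-:9]C.CCO[C:2](C)=[CH2:1]>>CCO[C@:2]1(C)[C:6](CC)=[N:4][N:9](C)[CH2:1]1`. The step drawn here, read from left to right, is a 1,3-dipolar cycloaddition of a nitrile imine to an alkene.

The nitrile imine holds a chain of three reacting atoms. C6 bears an ethyl group and is drawn with a triple bond to N4; N4 bears the formal positive charge; N9, joined to N4 by a single bond, bears the formal negative charge and a methyl group. The alkene has its double bond between C2 and C1. C1 is a methylene end, and C2 bears a methyl group and an ethoxy group.

On the right of the arrow, C2, C6, N4, N9 and C1 stand in a ring of five atoms. Two bonds form, C6-C2 and N9-C1. C2-C1 drops to a single bond, and C6-N4 is drawn triple on the left and double on the right. N4 and N9 are neutral as drawn there, C6 keeps its ethyl group, N9 keeps its methyl group, and C2 has become a stereocentre that holds both of its groups in the ring.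

What follows keeps to the computed path of this one step. For its energies, the setting, unless another is named: electronic energy, B3LYP-D3(BJ)/def2-SVP, the gas phase, with a barrier measured from the complex of the two partners. Throughout, bond orders are Wiberg bond orders in the IAO basis.

For the atom pairs C6 with C2 and N9 with C1, once 26% of the stretch of the path in which the bonds change lies behind, the electronic energy at B3LYP-D3(BJ)/def2-SVP in the gas phase has come to 11.9 kcal/mol above the complex of the two partners; C6-C2 measures 2.35 Å (bond order 0.18), N9-C1 measures 2.46 Å (0.17).

Where along this stretch does the transition state lie? The transition state comes at 35% of the stretch of the path in which the bonds change.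

How far have the two new bonds come at that saddle point? The two forming bonds have made 27% of their change in bond order at the transition state, on average: by that measure (under 40% early, over 60% late) it is early; where it lies on the way, in per cent of the stretch, is another measure.

How high does the saddle point stand? The calculation gives a barrier of 12.6 kcal/mol at B3LYP-D3(BJ)/def2-SVP in the gas phase, in electronic energy, above the complex of the two partners. Beside it stands a barrier of 15.2 kcal/mol at ωB97M-V/def2-TZVP//B3LYP-D3(BJ)/def2-SVP in the gas phase, in electronic energy, above the complex of the two partners.

Along the path the bonds change in one stage.

The atoms C6, C2, N9 and C1 are again the ones to look at on the far side of the saddle point, and there once 97% of the stretch of the path in which the bonds change lies behind, the electronic energy at B3LYP-D3(BJ)/def2-SVP in the gas phase has come to 34.5 kcal/mol below the complex of the two partners; C6-C2 measures 1.61 Å (bond order 0.91), N9-C1 measures 1.68 Å (0.90).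

The point at 97% of that stretch is not the path's end: its energy stands 18.4 kcal/mol above the minimum at the product end of the path. The step carries a reaction energy of -52.9 kcal/mol at B3LYP-D3(BJ)/def2-SVP in the gas phase, in electronic energy, between the minima at the two ends of the path.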